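Start with what the drawing itself shows: `CCOC(=O)[C:9]1=[CH:10][C@H:4]2[CH2:5][CH2:11][C@@H:7]1[C:2](C#N)=[C:1]2C#N>>CCOC(=O)[c:9]1[cH:10][cH:4][c:1](C#N)[c:2](C#N)[cH:7]1.[CH2:5]=[CH2:11]`. The two bonds marked to break are C4-C5 and C7-C11. C4 and C7 are the two bridgehead carbons, and one of the two bonds sits on each. An ester group stands on C9, which is bonded to C7. Cyano groups stand on C1 and C2; C1 is bonded to C4, and C2 is bonded to C7. C10, also bonded to C4, carries a hydrogen and no substituent. C5 and C11 are methylene carbons; they leave as `C=C`, and the six-membered ring stays behind as `CCOC(=O)c1ccc(C#N)c(C#N)c1`. The step drawn here, read from left to right, is a retro-Diels-Alder loss of an alkene from a bicyclooctadiene to an arene.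

What has to be known before a height can be quoted? The level, to begin with. The saddle point and the minima on both sides were optimised at B3LYP-D3(BJ)/def2-SVP in the gas phase, and every other level here is a single point on those geometries. Three questions stand open. How far does the barrier differ on going from the geometry's own level to each of the others? How high is it at each level? And how do the two sides of the step stand against each other? Unless something else is named, an energy here is an electronic energy at B3LYP-D3(BJ)/def2-SVP in the gas phase, and a barrier is counted from the reactant at its lowest located minimum.

The differences come before the heights. Take the level that keeps the functional and changes the basis set. Set against B3LYP-D3(BJ)/def2-SVP, B3LYP-D3(BJ)/6-31G(d)//B3LYP-D3(BJ)/def2-SVP moves the barrier, counted from the reactant at its lowest located minimum, by 0.3 kcal/mol, which counts as about the same, both in electronic energy in the gas phase. What happens when functional and basis set change at once? Set against B3LYP-D3(BJ)/def2-SVP, M06-2X/def2-TZVP//B3LYP-D3(BJ)/def2-SVP raises the barrier, counted from the reactant at its lowest located minimum, by 3.0 kcal/mol, both in electronic energy in the gas phase. And with a further functional on that basis set? Set against B3LYP-D3(BJ)/def2-SVP, ωB97M-V/def2-TZVP//B3LYP-D3(BJ)/def2-SVP raises the barrier, counted from the reactant at its lowest located minimum, by 6.1 kcal/mol, both in electronic energy in the gas phase. That leaves one level, whose functional and basis set both differ from those of the geometry. Set against B3LYP-D3(BJ)/def2-SVP, ωB97X-D/6-311+G(d,p)//B3LYP-D3(BJ)/def2-SVP raises the barrier, counted from the reactant at its lowest located minimum, by 7.0 kcal/mol, both in electronic energy in the gas phase.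

A shift is a difference; what heights stand behind it? On the geometries optimised at B3LYP-D3(BJ)/def2-SVP, the saddle point's and those of the minima on both sides, the barrier in electronic energy above the reactant at its lowest located minimum in the gas phase comes to 30.5 kcal/mol at B3LYP-D3(BJ)/def2-SVP, 30.2 kcal/mol at B3LYP-D3(BJ)/6-31G(d), 33.5 kcal/mol at M06-2X/def2-TZVP, 36.6 kcal/mol at ωB97M-V/def2-TZVP and 37.5 kcal/mol at ωB97X-D/6-311+G(d,p).

One question remains: how does the relaxed bicyclic reactant stand against the separate arene and alkene? The geometry's own level is the place to begin, and the step comes out there with a 5.0 kcal/mol reaction energy in electronic energy between the separate, relaxed molecules of the two sides at B3LYP-D3(BJ)/def2-SVP in the gas phase. With the changed basis set, the figure is a 5.1 kcal/mol reaction energy in electronic energy between the separate, relaxed molecules of the two sides at B3LYP-D3(BJ)/6-31G(d)//B3LYP-D3(BJ)/def2-SVP in the gas phase. Next come a 4.4 kcal/mol reaction energy in electronic energy between the separate, relaxed molecules of the two sides at M06-2X/def2-TZVP//B3LYP-D3(BJ)/def2-SVP in the gas phase and a 7.6 kcal/mol reaction energy in electronic energy between the separate, relaxed molecules of the two sides at ωB97M-V/def2-TZVP//B3LYP-D3(BJ)/def2-SVP in the gas phase. The last figure to set down is an 8.2 kcal/mol reaction energy in electronic energy between the separate, relaxed molecules of the two sides at ωB97X-D/6-311+G(d,p)//B3LYP-D3(BJ)/def2-SVP in the gas phase.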